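How high is the barrier to the motion of the saturated ring in this amide? An answer begins at the drawing, `[NH:10]1[CH2:3][C@@H:6]([CH2:5]c2ccccc2)[N:7]([CH2:8][CH2:9]1)[C:2](=[O:4])c1c(n(c2ccccc12)-c1ccccc1)Oc1ccccc1`, and reads the structure before it turns to any energy.

OrbMol v2 (a neural network potential) provided energies and structures.

An indole carries a phenyl group on its ring nitrogen and a phenoxy group on the carbon beside that nitrogen. The next carbon of the indole holds the carbonyl carbon C2, which is double-bonded to O4 and single-bonded to N7. N7 belongs to the moving part, the ring C8-C9-N10-C3-C6-N7, whose last atom bonds back to C8. Around this ring, C8, C9 and C3 are methylene carbons, and C6 is a stereocentre bearing the benzyl carbon C5. N10 is a secondary amine nitrogen with H10 as its only substituent outside the ring. The large acyl group therefore enters the ring at N7, directly beside the benzyl group on C6.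

The drawing leaves several matters open. Where do H10 and C5 point at the start? Which shape does the ring reach? How far does the ring pucker along the way? What happens to the bond angles around N10, and does the amide nitrogen N7 stay in its plane about C2-N7?

No bond forms or breaks: this is a piperazine ring leaving its chair.

The chair is the one in which H10 on N10 is axial and C5 on C6 is axial. The path starts from this chair, which need not be the lower one. The ring begins as a chair and ends as a twist-boat.

The shape at the three points comes first. At the transition state the ring's puckering amplitude comes to 0.54 Å; it is 0.51 Å in the chair and 0.72 Å in the twist-boat. The total of the bond angles around N10 moves from about 330° through 332° in the transition state to about 335°. The departure from flat about C2-N7 measures about 10° at the transition state.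

The energies follow.

The scale is gas-phase electronic energy, from the starting form.

The path crosses a saddle point 7.6 kcal/mol above the start.

The barrier comes from a single initial conformer.

The second minimum sits 3.5 kcal/mol above the first, and the twist-boat holds a return barrier of 4.1 kcal/mol.

The potential was built to copy ωB97M-V in def2-TZVPD.

The walk stops in the twist-boat.

The other chair lies beyond this step and was left out.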